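The forecaster thought of cost the moment it saw the structures. Here they are, and I start from them: `CC(=O)c1ccccc1-[n:2]1[n:5][n:1][c:3](C)[n:9]1>>CC(=O)c1ccccc1[N-:2][N+:9]#[C:3]C.[N:5]#[N:1]`.

I read the left side. One five-membered ring, four nitrogens and one carbon. N2 carries a benzene ring, and that benzene ring has an acetyl group on the neighbouring position. C3 carries a methyl group. Going round the ring I meet N2, N5, N1, C3, N9, and then N2 again.

Now the right side. N5 and N1 have left as dinitrogen, drawn with a triple bond. N2 keeps its benzene ring and bears a formal negative charge. N9 bears a formal positive charge and stays bound to N2. C3 keeps its methyl group and is drawn with a triple bond to N9. Two ring bonds break: C3-N1 and N2-N5. That is my reading of the drawing, and I commit to it.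

As drawn, from left to right, this step is a loss of dinitrogen from a 2,5-disubstituted tetrazole to a nitrile imine.

I follow the forecaster's chain now, one link at a time. The forecaster reasoned that the ring's stabilization would have to be given up before the gain from the new triple bond arrived. It reasoned that the product side would lie uphill in electronic energy because a separated dipole and a diatomic molecule would replace a closed ring. The forecaster concluded that an uphill step would put the transition state late. It expected both breaking bonds to be stretched well beyond their ring values. The forecaster thought that the aryl group on N2 would help to carry the negative charge developing at that nitrogen. It expected the acetyl group to offer further help through conjugation. It expected the methyl group on C3 to give weak support at the carbon end. The forecaster judged that these effects would trim the cost of the step and leave its character unchanged. For the two lengths, it assumed that carbon-nitrogen bonds would be intrinsically longer than nitrogen-nitrogen bonds. The forecaster expected C3-N1 to be the longer one at the saddle point, with N2-N5 the shorter.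

Now the calculation. I take geometry before energy, one bond at a time. The optimised structures have C3-N1 at 1.36 Å at the reactant end of the path and C3-N1 at 1.78 Å at the transition state. The forecast of 2.05 Å for C3-N1 was 0.27 Å too long.

On to the nitrogen-nitrogen bond that opens. The same two structures have N2-N5 at 1.33 Å at the reactant end of the path and N2-N5 at 2.20 Å at the transition state. The forecast of 1.95 Å for N2-N5 was 0.25 Å too short.

Both lengths are settled. I move on to the climb. How high is it?

What follows is electronic energy at ωB97M-V/def2-TZVP on geometries from B3LYP-D3(BJ)/def2-SVP in the gas phase wherever nothing else is named, with each barrier counted from the minimum at the reactant end of the path. With the saddle point and the minima on both sides kept as optimised at B3LYP-D3(BJ)/def2-SVP, the barrier in electronic energy above the minimum at the reactant end of the path in the gas phase comes to 36.6 kcal/mol at B3LYP-D3(BJ)/def2-SVP, 34.1 kcal/mol at B3LYP-D3(BJ)/def2-TZVP, 48.3 kcal/mol at ωB97X-D/def2-SVP, 46.0 kcal/mol at ωB97X-D/def2-TZVP and 45.6 kcal/mol at ωB97M-V/def2-TZVP. The blind forecast of 41.0 kcal/mol for the barrier in electronic energy above the minimum at the reactant end of the path at ωB97M-V/def2-TZVP//B3LYP-D3(BJ)/def2-SVP in the gas phase was 4.6 kcal/mol too low.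

That settles the barrier. What about the whole step? The two ends of the path come with a reaction energy of 17.3 kcal/mol in electronic energy between the minima at the two ends of the path at ωB97M-V/def2-TZVP//B3LYP-D3(BJ)/def2-SVP in the gas phase.

Next I surround the molecule with a continuum, one solvent and two models. Going from the gas phase to a conductor-like polarizable continuum model of acetonitrile at B3LYP-D3(BJ)/def2-SVP, in electronic energy, raises the barrier, counted from the reactant at its lowest located minimum, by 1.9 kcal/mol. Going from the gas phase to the SMD (solvation model based on density) continuum model of acetonitrile at B3LYP-D3(BJ)/def2-SVP, in electronic energy, raises the barrier, counted from the reactant at its lowest located minimum, by 3.2 kcal/mol.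

Then the second solvent, with the same two models. Going from the gas phase to a conductor-like polarizable continuum model of toluene at B3LYP-D3(BJ)/def2-SVP, in electronic energy, raises the barrier, counted from the reactant at its lowest located minimum, by 1.1 kcal/mol. Going from the gas phase to the SMD (solvation model based on density) continuum model of toluene at B3LYP-D3(BJ)/def2-SVP, in electronic energy, raises the barrier, counted from the reactant at its lowest located minimum, by 2.5 kcal/mol.

The shape of the saddle point remains. The charges are IAO charges and the bond orders are of Wiberg's kind, in the IAO basis, at B3LYP-D3(BJ)/def2-SVP.

What moves there? The saddle point has a single imaginary frequency of 447i cm-1. C3-N1 makes up 87% of the stretching of the two breaking bonds in the imaginary mode, and N2-N5 makes up 13% of the stretching of the two breaking bonds in the imaginary mode.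

Bond orders come next. I find C3-N1 with a bond order of 0.53 at the transition state and N2-N5 with a bond order of 0.29. Two further bonds on the path show C3-N9 with a bond order of 1.94 and N5-N1 with a bond order of 2.53.

Now the atoms, each at both points. The departing N5 has N5 with a charge of -0.10 e at the reactant end of the path and N5 with a charge of -0.03 e at the transition state. Its partner has N1 with a charge of -0.21 e at the reactant end of the path and N1 with a charge of -0.05 e at the transition state. The atom that keeps the benzene ring has N2 with a charge of 0.15 e at the reactant end of the path and N2 with a charge of -0.19 e at the transition state.

How many stages does the path take? The path runs in one stage. In what sequence do the two bonds go? Along the path N2-N5 changes before C3-N1.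

How far have they come at the saddle point? C3-N1 has made 60% of its change in bond order at the transition state. N2-N5 has made 77% of its change in bond order. On average the two breaking bonds stand at 69% of their change in bond order. The blind forecast that the transition state would be late holds: this is a late transition state.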